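Look at the reaction as drawn, and keep it in front of you: `CCc1cc[c:5]([N:2]=[N+:1]=[N-:7])[n:9]c1>>CCc1cc[c:5]2[n:2][n:1][n:7][n:9]2c1`. Start on the left and ask what sits on the reacting atoms. C5 is a ring carbon of a pyridine, and it carries the azide group through N2. The azide chain runs N2, N1, N7, with the formal plus charge on N1 and the formal minus charge on N7. Right beside C5 in the ring stands N9, the pyridine nitrogen, and N9 carries no substituent at all.

What else does the ring carry? An ethyl group, and you find it across the ring from C5. Walk from N9 away from C5: you meet a ring carbon bearing only hydrogen, then the carbon with the ethyl group. Walk from C5 the other way: you pass two ring carbons bearing only hydrogen and arrive at that same carbon. The ethyl group therefore stands on none of the reacting atoms and on no neighbour of one.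

As drawn, from left to right, this step is an azide-tetrazole ring closure.

What does the right-hand side ask of these atoms? Compare the connections, atom by atom. On the right N7 is bonded to N9, and on the left it is bonded only to N1. That gives you the one new bond: N9-N7 forms. Does anything break? As drawn, no: every connection of the left side is still there on the right. One molecule goes in, one comes out, and the chain has simply joined its free end to the ring nitrogen.

Now count round the new ring: C5, N2, N1, N7, N9. That makes five atoms, and the new ring shares the neighbours C5 and N9 with the six-membered ring of the pyridine. More bonds belong to the change. On the left N2-N1 and N1-N7 are drawn as double bonds and C5-N2 as a single bond, and on the right all are aromatic bonds of the new five-membered ring. The formal charges on N1 and N7 are gone from the drawn product. The ethyl group stays on its carbon on both sides of the arrow.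

Counted from the minimum at the reactant end of the path, the energies are electronic, at B3LYP-D3(BJ)/def2-SVP in the gas phase; how far a bond has come is measured by the share made of its change in Wiberg bond order from end to end of the path. This step's barrier is 20.4 kcal/mol and its reaction energy +0.8 kcal/mol. The saddle point in numbers: N9-N7 1.98 Å (bond order 0.45). The forming bond has come 36% of its way at the saddle point; the 382 steps of its class computed alike show a median of 36%, eight of ten between 23% and 39%: this step lies inside that span. Cut in two at their median reaction energy, +0.9 kcal/mol, these steps part so: the half with the lower reaction energies has its saddle points at a median of 25%, the other half at 38%: in this class the bonds have come less far at the saddle points of the steps with the lower reaction energies; this step is of the half with the lower reaction energies. Three classes, computed alike and ordered by their median reaction energies, each with that median and, behind it, the median of how far the bonds have come at its saddle points: a 1,3-dipolar cycloaddition of an azomethine imine to an alkyne, 57 steps: -58.7 kcal/mol, 24%; a transfer of two hydrogens from an amine borane to a carbonyl group, 97 steps: -15.3 kcal/mol, 38%; this step's class, 382 steps: +0.9 kcal/mol, 36%. Within 13 points of the median of this step's class: there lie eight of ten or more of its steps, and so much a next step of the class has to allow for; less far the lower that next step's reaction energy. On the same geometries the more reliable ωB97M-V/def2-TZVP gives this step a reaction energy of -5.2 kcal/mol. In electronic energy the step is therefore downhill, not uphill. At ωB97M-V/def2-TZVP the median reaction energy for this step's class would be about -5 kcal/mol in place of +0.9 kcal/mol, so over half of the steps counted for it are downhill, not uphill.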